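I start with the drawing: `[CH3:7][OH:1].COc1ccc([C@@H](C)[CH:8]=[O:4])cc1>>[CH2:7]=[O:1].COc1ccc([C@@H](C)[CH2:8][OH:4])cc1`. On the left, C7 is the carbon of methanol. It carries O1, O1 carries H1, and H7 sits on C7 itself. The other molecule is an aldehyde. C8 is its carbonyl carbon, double-bonded to O4. Next to C8 stands a stereocentre with a methyl group and a benzene ring, and that ring carries a methoxy group para to the centre.

As drawn, from left to right, this step is an uncatalysed transfer of two hydrogens from an alcohol to a carbonyl group.

Now I go through the bonds. H7-C7 breaks and O1-H1 breaks. H7-C8 forms and H1-O4 forms. C7-O1 rises to a double bond, and the methanol carbon ends up in formaldehyde. C8-O4 drops to a single bond, and the aldehyde ends up as a primary alcohol.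

Next I fix where the structures come from. The saddle point and the minima on both sides were optimised at B3LYP-D3(BJ)/def2-SVP. Every other level I use is a single point on those geometries.

So I have three questions. How high is the barrier? What is the reaction energy? How far does each number shift when I change the level?

Barriers are counted from the separated molecules; unless something else is named they are given in electronic energy, in the gas phase, at B3LYP-D3(BJ)/def2-SVP. I begin at the geometry's own level. For this step the calculation gives a 22.0 kcal/mol barrier in electronic energy above the separated molecules at B3LYP-D3(BJ)/def2-SVP in the gas phase. Beside it stands a reaction energy in electronic energy between the separate, relaxed molecules of the two sides at B3LYP-D3(BJ)/def2-SVP in the gas phase that comes to 4.4 kcal/mol.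

I keep the basis set and take away the dispersion term. That step yields a 26.4 kcal/mol barrier in electronic energy above the separated molecules at B3LYP/def2-SVP//B3LYP-D3(BJ)/def2-SVP in the gas phase. With it comes a reaction energy in electronic energy between the separate, relaxed molecules of the two sides at B3LYP/def2-SVP//B3LYP-D3(BJ)/def2-SVP in the gas phase that comes to 5.5 kcal/mol. At B3LYP-D3(BJ)/def2-SVP, in electronic energy, the D3(BJ) dispersion term lowers the barrier, counted from the separated molecules, by 4.4 kcal/mol.

Now I put the dispersion term back and change the basis set alone. I take B3LYP-D3(BJ)/6-31G(d) next. The single point there comes out as a 25.2 kcal/mol barrier in electronic energy above the separated molecules at B3LYP-D3(BJ)/6-31G(d)//B3LYP-D3(BJ)/def2-SVP in the gas phase. Its partner is a reaction energy in electronic energy between the separate, relaxed molecules of the two sides at B3LYP-D3(BJ)/6-31G(d)//B3LYP-D3(BJ)/def2-SVP in the gas phase that comes to 4.8 kcal/mol. I note the shift: in electronic energy in the gas phase, the change from B3LYP-D3(BJ)/def2-SVP to B3LYP-D3(BJ)/6-31G(d)//B3LYP-D3(BJ)/def2-SVP raises the barrier, counted from the separated molecules, by 3.2 kcal/mol.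

Then I try B3LYP-D3(BJ)/def2-TZVP. This single point gives me a 26.5 kcal/mol barrier in electronic energy above the separated molecules at B3LYP-D3(BJ)/def2-TZVP//B3LYP-D3(BJ)/def2-SVP in the gas phase. Alongside it I write down a reaction energy in electronic energy between the separate, relaxed molecules of the two sides at B3LYP-D3(BJ)/def2-TZVP//B3LYP-D3(BJ)/def2-SVP in the gas phase that comes to 5.2 kcal/mol. In electronic energy in the gas phase, the change from B3LYP-D3(BJ)/def2-SVP to B3LYP-D3(BJ)/def2-TZVP//B3LYP-D3(BJ)/def2-SVP raises the barrier, counted from the separated molecules, by 4.5 kcal/mol.

Two levels remain, each with another functional. I take PBE0-D3(BJ)/def2-SVP now, on the basis set I started from. Here I get a 19.7 kcal/mol barrier in electronic energy above the separated molecules at PBE0-D3(BJ)/def2-SVP//B3LYP-D3(BJ)/def2-SVP in the gas phase. Paired with it is a reaction energy in electronic energy between the separate, relaxed molecules of the two sides at PBE0-D3(BJ)/def2-SVP//B3LYP-D3(BJ)/def2-SVP in the gas phase that comes to 4.5 kcal/mol. In electronic energy in the gas phase, the change from B3LYP-D3(BJ)/def2-SVP to PBE0-D3(BJ)/def2-SVP//B3LYP-D3(BJ)/def2-SVP lowers the barrier, counted from the separated molecules, by 2.3 kcal/mol.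

I finish with M06-2X/6-311+G(d,p), which also has another basis set. The saddle point stands there at a 29.3 kcal/mol barrier in electronic energy above the separated molecules at M06-2X/6-311+G(d,p)//B3LYP-D3(BJ)/def2-SVP in the gas phase. For the two sides I have a reaction energy in electronic energy between the separate, relaxed molecules of the two sides at M06-2X/6-311+G(d,p)//B3LYP-D3(BJ)/def2-SVP in the gas phase that comes to 4.2 kcal/mol. In electronic energy in the gas phase, the change from B3LYP-D3(BJ)/def2-SVP to M06-2X/6-311+G(d,p)//B3LYP-D3(BJ)/def2-SVP raises the barrier, counted from the separated molecules, by 7.4 kcal/mol.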